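`C[c:4]1[n:8][n:3][n:6](-c2cccc(-c3cc(F)cc(F)c3)c2)[n:9]1`

Notes to self on this tetrazole. Start with the ring, which has five atoms: C4, N8, N3, N6 and N9. C4 carries a methyl group. N6 carries a biaryl group, and the outer ring of that group has two fluorines. N8 and N3 sit side by side between C4 and N6 and carry nothing, and N9 is the other link between C4 and N6. The step as drawn: `C[c:4]1[n:8][n:3][n:6](-c2cccc(-c3cc(F)cc(F)c3)c2)[n:9]1>>C[C:4]#[N+:9][N-:6]c1cccc(-c2cc(F)cc(F)c2)c1.[N:8]#[N:3]`. As drawn, from left to right, this step is a loss of dinitrogen from a 2,5-disubstituted tetrazole to a nitrile imine. Reading the product side, C4-N8 and N6-N3 break, and N8 leaves with N3 as dinitrogen. C4, N9 and N6 remain as a chain, with the methyl group at one end and the biaryl group at the other.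

What would one expect from these structures alone? The forecaster reasoned that the delocalised ring must be disrupted while two ring bonds are partly broken, and that this would be costly. The forecaster expected the methyl group on C4 to help only marginally. It thought the aryl group on N6 should delocalise negative character at that nitrogen and lower both the saddle point and the product somewhat. The forecaster reasoned that the triple bond of dinitrogen would be a gain on the product side, but that the lost ring delocalisation and the high-energy dipole would be a price to pay. It concluded that the step should be clearly uphill, with a barrier above the reaction energy.

Now the height of the climb. Barriers are counted from the minimum at the reactant end of the path; unless something else is named they are given in electronic energy, in the gas phase, at ωB97M-V/def2-TZVP//B3LYP-D3(BJ)/def2-SVP. The calculation finds a 46.2 kcal/mol barrier in electronic energy above the minimum at the reactant end of the path at ωB97M-V/def2-TZVP//B3LYP-D3(BJ)/def2-SVP in the gas phase. The blind forecast of 42.0 kcal/mol for the barrier in electronic energy above the minimum at the reactant end of the path at ωB97M-V/def2-TZVP//B3LYP-D3(BJ)/def2-SVP in the gas phase lies 4.2 kcal/mol under the calculated value.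

Next, the same saddle point in other kinds of energy. With zero-point energy comes a 42.6 kcal/mol barrier in electronic energy with zero-point energy above the minimum at the reactant end of the path at ωB97M-V/def2-TZVP//B3LYP-D3(BJ)/def2-SVP in the gas phase. The enthalpy of activation is the heat content of the saddle point measured against that of the reactant minimum, with zero-point and thermal vibrational energy included. On that scale the step has a 43.2 kcal/mol barrier in enthalpy above the minimum at the reactant end of the path at ωB97M-V/def2-TZVP//B3LYP-D3(BJ)/def2-SVP in the gas phase. The harmonic treatment of free energy brings a 42.9 kcal/mol barrier in free energy (harmonic, 1 atm) above the minimum at the reactant end of the path at ωB97M-V/def2-TZVP//B3LYP-D3(BJ)/def2-SVP in the gas phase. With the molar standard state, the harmonic treatment has a 42.9 kcal/mol barrier in free energy (harmonic, 1 M) above the minimum at the reactant end of the path at ωB97M-V/def2-TZVP//B3LYP-D3(BJ)/def2-SVP in the gas phase. Grimme's treatment of the low modes brings a 42.4 kcal/mol barrier in free energy (low modes after Grimme, 1 atm) above the minimum at the reactant end of the path at ωB97M-V/def2-TZVP//B3LYP-D3(BJ)/def2-SVP in the gas phase. Combining that treatment with the molar standard state, the step has a 42.4 kcal/mol barrier in free energy (low modes after Grimme, 1 M) above the minimum at the reactant end of the path at ωB97M-V/def2-TZVP//B3LYP-D3(BJ)/def2-SVP in the gas phase.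

Last, where the step leads. The path ends with a reaction energy in electronic energy between the minima at the two ends of the path at ωB97M-V/def2-TZVP//B3LYP-D3(BJ)/def2-SVP in the gas phase that comes to 19.7 kcal/mol. The same two minima show a reaction energy in electronic energy between the minima at the two ends of the path at B3LYP-D3(BJ)/def2-SVP in the gas phase that comes to 18.0 kcal/mol. The blind forecast of 24.0 kcal/mol for the reaction energy in electronic energy between the minima at the two ends of the path at ωB97M-V/def2-TZVP//B3LYP-D3(BJ)/def2-SVP in the gas phase lies 4.3 kcal/mol over the calculated value.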